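Look at the step on the board: `C[CH:5]=[N+:1]=[N-:2].FC(F)(F)[N:4]=[CH2:3]>>C[C@H:5]1[N:1]=[N:2][N:4](C(F)(F)F)[CH2:3]1`. The step drawn here, read from left to right, is a 1,3-dipolar cycloaddition of a diazo compound to an imine.

Which bonds have to be made? Two of them: C5-C3 and N2-N4, each a new bond joining one atom of the diazo compound to one atom of the imine. Which have to be broken? None outright, as you can read off the drawing: every atom keeps the neighbours it starts with. What you get is a change of bond order. C5-N1 drops to a single bond, and C3-N4 drops to a single bond. N1-N2 is drawn as a double bond on both sides of the arrow.

Now, what is each molecule? The diazo compound is a chain of three atoms, C5, N1 and N2, drawn with two double bonds. N1 carries the formal positive charge and the terminal N2 the formal negative charge. What sits on C5? A methyl group and one hydrogen. N2 has no substituent at all. And the imine? Its double bond joins C3, a methylene end with two hydrogens, to N4, and N4 carries a trifluoromethyl group.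

What is new in the product? You have an uncharged five-membered ring of C5, N1, N2, N4 and C3, with its three nitrogens in a row. C5 now bears the methyl group, one hydrogen, N1 and C3, and it is drawn as a stereocentre. N4 bears the trifluoromethyl group, N2 and C3, all through single bonds.

Geometries from B3LYP-D3(BJ)/def2-SVP; on them electronic energies in the gas phase, barriers from the separated molecules. Between M06-2X/def2-TZVP and ωB97M-V/def2-TZVP this step's barrier moves by -0.8 kcal/mol: from 5.7 kcal/mol to 4.9 kcal/mol. Of its class 54 steps are computed alike: for them that move has a median of -1.8 kcal/mol, and eight of ten lie between -2.4 kcal/mol and -0.9 kcal/mol: this step lies over the upper end of that span. In eight of ten or more of these steps the class's median, added to the barrier at M06-2X/def2-TZVP, gave the barrier at ωB97M-V/def2-TZVP to within 0.9 kcal/mol: on a next step of the class computed alike allow for that much. This step's own sum, 3.9 kcal/mol, misses its barrier at ωB97M-V/def2-TZVP by 1.0 kcal/mol: more than the allowance; without the median added the miss is 0.8 kcal/mol; this step is one of the 54 steps counted.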